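`[Cl:6][C:1][Cl:5].FC(F)C[C:8]#[CH:4]>>FC(F)C[C:8]1=[CH:4][C:1]1([Cl:6])[Cl:5]` and `[Cl:6][C:1][Cl:5].CC(=O)OCC[C:8]#[CH:4]>>CC(=O)OCC[C:8]1=[CH:4][C:1]1([Cl:6])[Cl:5]`

One class holds both reactions shown: taken from left to right as drawn, either one is an addition of a singlet carbene to an alkyne (a cyclopropene forms).

One group is swapped between the two structures: the difluoromethyl member carries a difluoromethyl group at the spot where the acetoxymethyl member carries an acetoxymethyl group. On the left-hand side of each reaction stand two molecules: the carbene, whose C1 bears Cl5 and Cl6, and an alkyne with its triple bond between C4 and C8. C4 is the chain end and carries a hydrogen; C8 carries the rest of the chain. On the right-hand side stands one molecule, a cyclopropene. It has two bonds that the left-hand side lacks, C1-C4 and C1-C8, so C1 is now a ring atom, with both chlorines on it. That ring has three atoms. C4-C8 is triple on the left-hand side and double on the right-hand side; no bond breaks outright. In the alkyne of either member a methylene carbon is bonded to C8, and the changed group hangs on that methylene, so it sits one atom away from C8, and none of its own atoms is among those whose bonds change. On the right-hand side that methylene links the group to the ring at C8, one atom away again.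

The structures of reactants and products were optimised once, at B3LYP-D3(BJ)/def2-SVP, and both levels use them; the four reaction energies are electronic energies, computed for the gas phase; a reaction energy is, for both members, the difference between the separate, relaxed molecules of the two sides, left-hand side subtracted from right-hand side; two reaction energies within 1.0 kcal/mol of each other are too close to call; otherwise the more negative one is named as the lower.

Taken at B3LYP-D3(BJ)/def2-SVP, the reaction energy is -71.7 kcal/mol in the difluoromethyl member's case and -75.0 kcal/mol in the acetoxymethyl member's: a difference of 3.3 kcal/mol, and the acetoxymethyl member lies lower.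

At B3LYP-D3(BJ)/def2-TZVP the reaction energy of the difluoromethyl member is -63.4 kcal/mol and that of the acetoxymethyl member -64.9 kcal/mol: the acetoxymethyl member is lower in reaction energy by 1.5 kcal/mol.

The difference, the acetoxymethyl member's reaction energy less the difluoromethyl member's, is itself a reaction energy: that of a formal exchange, the acetoxymethyl member's reaction run forwards and the difluoromethyl member's run backwards.

The shifts from B3LYP-D3(BJ)/def2-SVP to B3LYP-D3(BJ)/def2-TZVP are +8.3 kcal/mol (the difluoromethyl member) and +10.1 kcal/mol (the acetoxymethyl member); the difference between the two changes by 1.8 kcal/mol, from -3.3 kcal/mol to -1.5 kcal/mol.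

Within the class (249 counted pairs from 147 reactions), the median sizes are 8.6 kcal/mol for the shift of a reaction energy and 0.4 kcal/mol for the change of a difference; in eight pairs out of ten the change stays at 1.0 kcal/mol or less; of 101 pairs with a lower member at B3LYP-D3(BJ)/def2-SVP, that member is still the lower at B3LYP-D3(BJ)/def2-TZVP in 60, the other one in none, and the call is too close in 41; this pair is one of the pairs counted for the class.

For one more pair from the class, the difference at B3LYP-D3(BJ)/def2-SVP is kept as the estimate at B3LYP-D3(BJ)/def2-TZVP, with 1.0 kcal/mol either way covering eight cases out of ten; the lower member stays the lower in 60 of 101 pairs that can be ranked; single reaction energies are shifted at least twice as much, 8.6 kcal/mol against 0.4 kcal/mol in the median; what is measured is the change of level, not the error of either level.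

In this pair the difference changes by 1.8 kcal/mol, outside the rule's 1.0 kcal/mol; the acetoxymethyl member stays the lower member, at B3LYP-D3(BJ)/def2-SVP and at B3LYP-D3(BJ)/def2-TZVP.

How often such an estimate holds was counted on some computed cases of the class; for further cases it may hold less often.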